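`CC[c:3]1o[cH:9][cH:1][cH:5]1.O=C[C:4](F)=[CH2:8]`

One position varies in this series: the group on C3, a carbon of a five-membered ring made of one oxygen and four carbons. Four groups are tried there: ethyl in `CC[c:3]1[cH:5][cH:1][cH:9]o1`, bromo in `Brc1ccco1`, methoxy in `COc1ccco1` and chloro in `Clc1ccco1`. Each of these rings meets the same partner, `[CH2:8]=[C:4](F)C=O`, an alkene whose carbon C4 bears a fluorine and a formyl group and whose other carbon, C8, is a methylene end.

What do all four members share? Two bonds form, C3-C8 and C9-C4, and none breaks. C5-C1 rises to a double bond, while C3-C5, C1-C9 and C8-C4 each drop to a single bond. Drawn for the ethyl member, the whole change is `CC[c:3]1o[cH:9][cH:1][cH:5]1.O=C[C:4](F)=[CH2:8]>>CC[C@:3]12O[C@H:9]([CH:1]=[CH:5]1)[C@:4](F)(C=O)[CH2:8]2`. The ring oxygen stays in place and ends up as a bridge between C3 and C9. In all four members the reacting atoms form a ring of six atoms at the transition state: C3, C8, C4, C9, C1 and C5.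

Where does the difference between the members sit? The varied group stands directly on C3, one of the reacting atoms, and C3 keeps that group in the product, where it also carries the oxygen, C5 and C8. C9, the other ring carbon bonded to the oxygen, carries a hydrogen in every member. The atom bonded to C3 sorts the members into three kinds: ethyl is attached through carbon, methoxy through oxygen, and bromo and chloro each through a halogen. The partner's side of the reaction is drawn identically throughout, with the methylene end meeting the substituted carbon and C4 meeting C9.

How high is the barrier for each group? What follows is electronic energy at ωB97M-V/def2-TZVP on geometries from B3LYP-D3(BJ)/def2-SVP in the gas phase wherever nothing else is named, with each barrier counted from the separated molecules. Taking the group attached through carbon beside the first halogen, the barrier in electronic energy above the separated molecules at ωB97M-V/def2-TZVP//B3LYP-D3(BJ)/def2-SVP in the gas phase for the ethyl member, 18.3 kcal/mol, and that for the bromo member, 19.2 kcal/mol, are about the same. For the group attached through oxygen and the second halogen, the barrier in electronic energy above the separated molecules at ωB97M-V/def2-TZVP//B3LYP-D3(BJ)/def2-SVP in the gas phase for the chloro member, 19.1 kcal/mol, is higher than that for the methoxy member, 17.8 kcal/mol. Over all four, the calculation finds a range of 1.4 kcal/mol between the lowest and the highest value of the barrier in electronic energy above the separated molecules at ωB97M-V/def2-TZVP//B3LYP-D3(BJ)/def2-SVP in the gas phase in the series.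

Does the reaction energy change from member to member along with the barrier? In rising order of the reaction energy in electronic energy between the separate, relaxed molecules of the two sides at ωB97M-V/def2-TZVP//B3LYP-D3(BJ)/def2-SVP in the gas phase: the methoxy member, -17.3 kcal/mol, and the chloro member, -16.4 kcal/mol, and the bromo member, -16.3 kcal/mol, about the same; the ethyl member, -14.6 kcal/mol.

Where on the path does the saddle point stand? For the progress of the bonds and for the charges that come up below, the bond orders are of Wiberg's kind, in the IAO basis and the charges are IAO charges, at B3LYP-D3(BJ)/def2-SVP. In the optimised structures, the transition state is central in all four members.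

Which of the two new bonds has come further? At the transition state of the ethyl member, C9-C4 is less advanced than C3-C8, and at the transition state of the bromo member, C9-C4 is less advanced than C3-C8. Turning to the other two groups, C3-C8 is further along than C9-C4 at the transition state of the methoxy member, and C3-C8 is further along than C9-C4 at the transition state of the chloro member.

How long are these two bonds in each member, and do the lengths change along with the barrier? For the new bond on the substituted carbon, in rising order of the length of C3-C8 at the transition state: the ethyl member, 1.90 Å, and the bromo member, 1.92 Å, and the chloro member, 1.93 Å, about the same; the methoxy member, 1.98 Å. For the new bond on the carbon that carries the hydrogen, in rising order of the length of C9-C4 at the transition state: the methoxy member, 2.29 Å; the chloro member, 2.41 Å, and the bromo member, 2.42 Å, and the ethyl member, 2.43 Å, about the same.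

One more quantity remains, and it belongs to the very place where the members differ. The varied group is bonded to C3, and C8 is the atom that arrives there. What charge do these two atoms carry in each member? On the ring side, in rising order of the charge on C3 at the transition state: the bromo member, 0.13 e; the chloro member, 0.18 e; the ethyl member, 0.21 e; the methoxy member, 0.39 e. On the partner's side, in rising order of the charge on C8 at the transition state: the methoxy member, -0.32 e; the chloro member, -0.29 e, and the ethyl member, -0.29 e, and the bromo member, -0.28 e, about the same.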